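Look with me at what the drawing puts on and next to the reacting atoms: `CC[C@@:7]1(c2ncco2)[CH2:6][C:9](=O)[O:4]1>>CC[C:7](c1ncco1)=[CH2:6].O=[C:9]=[O:4]`. The step drawn here, read from left to right, is a loss of carbon dioxide from a beta-lactone ([2+2] cycloreversion to an alkene).

What are you looking at on the left? A four-membered ring made of C7, C6, C9 and O4, and that ring is the lactone. C7 is the substituted corner. It carries an ethyl group and an oxazole ring, has no hydrogen, and is a stereocentre, with four different neighbours. The oxazole ring is attached through its carbon that lies between the ring nitrogen and the ring oxygen. C6, next to C7, is a methylene group with two hydrogens and no substituent. C9 is the carbonyl carbon: it bears a doubly bonded oxygen outside the ring and is joined to C6 on one side and to O4 on the other. O4 is the ring oxygen, bonded to C9 and to C7.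

Which bonds change? Take the ring bond by bond. C6-C9 breaks, and C7-O4 breaks: two bonds break, on opposite sides of the ring. Does any atom take on a new partner? None does. The two remaining ring bonds are the ones that change their order. C6-C7 rises to a double bond, and this gives an alkene: C6 is now a methylene end, and C7, which still bears the ethyl group and the oxazole ring, is a stereocentre no longer. O4-C9 rises to a double bond, and C9, with its carbonyl oxygen, is now the carbon of carbon dioxide. What began as one molecule is now two.

In this class one molecule passes through the saddle point; level, geometries and harmonic frequencies: B3LYP-D3(BJ)/def2-SVP; an ideal gas, 298.15 K, 1 atm; barriers count from the reactant at its lowest located minimum. The Gibbs free energy of activation is the electronic barrier plus the changes in zero-point energy and thermal enthalpy, plus the entropy term, which is minus the temperature times the change in entropy. 29.3 kcal/mol in electronic energy, 26.6 kcal/mol in free energy: a correction of -2.7 kcal/mol. By itself the entropy term is -0.9 kcal/mol: on one molecule's way to the saddle point, translation and nearly all rotation stay as they were. 170 reactions of the class are counted: their median correction is -2.9 kcal/mol, and four of five run from -3.4 kcal/mol to -2.3 kcal/mol; here it lies inside that range. Taking 2.9 kcal/mol off the electronic barrier of each of these reactions gave the one in free energy to within 0.6 kcal/mol in at least four cases in five: the margin to keep. Here: 26.4 kcal/mol with the median correction, 26.6 kcal/mol by the calculation: 0.2 kcal/mol apart, inside the margin. On the same geometries the more reliable ωB97M-V/def2-TZVP gives this step an electronic barrier of 38.2 kcal/mol.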